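Bonds to make, read from `COC(=O)[C:4](C)=[N+:1]=[N-:6].C[C:7](C)=[S:5]>>COC(=O)[C@@:4]1(C)[N:1]=[N:6][C:7](C)(C)[S:5]1`: C4-S5 and N6-C7. As drawn, from left to right, this step is a 1,3-dipolar cycloaddition of a diazo compound to a thiocarbonyl group. On the left, the diazo compound is a methyl ester: C4 carries a methyl group and the ester group and is double-bonded to N1, which is double-bonded to the terminal nitrogen N6. As drawn, N1 has the formal plus charge and N6 the formal minus charge. The partner is a small thioketone: C7 carries two methyl groups and is double-bonded to S5. On the right stands one neutral molecule with a five-membered ring made of C4, N1, N6, C7 and S5. C4-S5 is a new bond, joining the diazo carbon to sulfur. N6-C7 is a new bond, joining the terminal nitrogen to the thiocarbonyl carbon. C4-N1 drops to a single bond. S5-C7 drops to a single bond. No pair of atoms bonded on the left comes apart on the right. The formal charges on N1 and N6 are absent from the product. C4 now has four different neighbours, namely the methyl group, the ester carbon, N1 and S5, and it is drawn with one defined configuration. C7 has its two methyl groups, N6 and S5. By reaction energy is meant the difference between the separate, relaxed molecules of the two sides; the geometries come from B3LYP-D3(BJ)/def2-SVP and stay the same at both levels; the energies are electronic, in the gas phase. At B3LYP-D3(BJ)/def2-SVP this step's reaction energy is -24.6 kcal/mol; at B3LYP-D3(BJ)/def2-TZVP it is -20.0 kcal/mol; the shift is +4.6 kcal/mol. Among the 71 steps counted for this class, the same change of level shifts the reaction energy by +3.5 kcal/mol in the median, by +2.7 kcal/mol to +4.6 kcal/mol in eight of ten; this step is among those counted and lies at the upper end of that span. For a further step in this class, the class's rule gives that step's reaction energy at B3LYP-D3(BJ)/def2-TZVP as the one at B3LYP-D3(BJ)/def2-SVP plus 3.5 kcal/mol, allowing 1.1 kcal/mol, that span's farthest reach from its median; the margin is on the shift between the two levels alone, not on how accurate either level is. Worked on this step, -24.6 kcal/mol plus 3.5 kcal/mol makes -21.1 kcal/mol; the calculation at B3LYP-D3(BJ)/def2-TZVP has -20.0 kcal/mol; the difference, 1.1 kcal/mol, is inside the margin. B3LYP-D3(BJ)/def2-TZVP puts this step's reaction energy too high: on the same geometries ωB97M-V/def2-TZVP gives -30.3 kcal/mol.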